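How high is the barrier of this step, and which number should I call the barrier?

Look at the drawing first: `Fc1ccc([N:9]=[N+:2]=[N-:7])cc1.CO[CH:3]=[CH2:4]>>CO[C@@H:3]1[N:7]=[N:2][N:9](c2ccc(F)cc2)[CH2:4]1`. On the azide, N9 carries the aryl ring with its para fluorine, N2 is the central nitrogen and N7 is the free end. On the alkene, C3 carries the methoxy group and C4 is a plain methylene end. Two bonds form: N9-C4 and N7-C3. That closes a ring of five atoms, made up of N7, N2, N9, C4 and C3. C4-C3 drops to a single bond, and N9-N2 drops to a single bond.

The step drawn here, read from left to right, is a 1,3-dipolar cycloaddition of an azide to an alkene.

Before any calculation, let us hear a forecaster who saw only these structures. The forecaster reasoned that the step would need heating. It reasoned that the methoxy group would lower the barrier below that of an unactivated alkene. The forecaster argued that two new single bonds would be paid for by one carbon-carbon pi bond and one nitrogen-nitrogen pi bond. It expected the azide to lose its delocalisation. The forecaster expected an exothermic step overall.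

Now the calculation. What follows is electronic energy at ωB97M-V/def2-TZVP on geometries from B3LYP-D3(BJ)/def2-SVP in the gas phase, with each barrier counted from the separated molecules, wherever nothing else is named. The saddle point stands at a 23.8 kcal/mol barrier at ωB97M-V/def2-TZVP//B3LYP-D3(BJ)/def2-SVP in the gas phase, in electronic energy, above the separated molecules. For that climb, the blind forecast of 18.0 kcal/mol for the barrier in electronic energy above the separated molecules at ωB97M-V/def2-TZVP//B3LYP-D3(BJ)/def2-SVP in the gas phase proved 5.8 kcal/mol too low.

Each figure in the next few lines belongs to that same saddle point, and what changes is the way its energy is counted. Zero-point energy comes next, with a 24.4 kcal/mol barrier at ωB97M-V/def2-TZVP//B3LYP-D3(BJ)/def2-SVP in the gas phase, in electronic energy with zero-point energy, above the separated molecules. Enthalpy brings a 24.0 kcal/mol barrier at ωB97M-V/def2-TZVP//B3LYP-D3(BJ)/def2-SVP in the gas phase, in enthalpy, above the separated molecules. Free energy then gives a 36.2 kcal/mol barrier at ωB97M-V/def2-TZVP//B3LYP-D3(BJ)/def2-SVP in the gas phase, in free energy (harmonic, 1 atm), above the separated molecules.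

The treatment of low modes after Grimme gives each vibration an entropy between that of a harmonic oscillator and that of a free rotor, and the softer the vibration, the closer to the rotor, while zero-point energy and enthalpy stay harmonic. That treatment gives a 37.2 kcal/mol barrier at ωB97M-V/def2-TZVP//B3LYP-D3(BJ)/def2-SVP in the gas phase, in free energy (low modes after Grimme, 1 atm), above the separated molecules.

The standard state comes at the end of the ladder. Here the two treatments give a 34.3 kcal/mol barrier at ωB97M-V/def2-TZVP//B3LYP-D3(BJ)/def2-SVP in the gas phase, in free energy (harmonic, 1 M), above the separated molecules and a 35.3 kcal/mol barrier at ωB97M-V/def2-TZVP//B3LYP-D3(BJ)/def2-SVP in the gas phase, in free energy (low modes after Grimme, 1 M), above the separated molecules.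

Now to where the step leads. The path ends on a -26.3 kcal/mol reaction energy at ωB97M-V/def2-TZVP//B3LYP-D3(BJ)/def2-SVP in the gas phase, in electronic energy, between the minima at the two ends of the path. A second value is a -21.3 kcal/mol reaction energy at B3LYP-D3(BJ)/def2-SVP in the gas phase, in electronic energy, between the minima at the two ends of the path. A third value is a -28.9 kcal/mol reaction energy at ωB97M-V/def2-TZVP//B3LYP-D3(BJ)/def2-SVP in the gas phase, in electronic energy, between the separate, relaxed molecules of the two sides. The blind forecast of -28.0 kcal/mol for the reaction energy in electronic energy between the separate, relaxed molecules of the two sides at ωB97M-V/def2-TZVP//B3LYP-D3(BJ)/def2-SVP in the gas phase proved 0.9 kcal/mol too high, which counts as a hit.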